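When these two molecules meet, which way round does the new ring close, and how high is the barrier each way?

Let us start with what both ways share: the same two molecules, `CC(C)(C)[C:6]#[N+:5][S-:1]` and `C[C:2]1=[CH:7]C1`. Read them slowly. The sulfur-bearing molecule is a short chain of three atoms, C6, N5 and S1, with a tert-butyl group on C6 and nothing further on S1. The other molecule is a three-membered ring with a double bond between C2 and C7. C2 carries the methyl group, C7 carries a hydrogen, and the third ring atom is a methylene carbon.

Now the fork. The two ends of the chain, C6 and S1, each need a partner, and the double bond offers two carbons. There are exactly two ways to pair them. The methyl-bearing carbon at sulfur path, `CC(C)(C)[C:6]#[N+:5][S-:1].C[C:2]1=[CH:7]C1>>CC(C)(C)[C:6]1=[N:5][S:1][C@:2]2(C)C[C@H:7]12`, forms C6-C7 and S1-C2. The methyl-bearing carbon at carbon path, `CC(C)(C)[C:6]#[N+:5][S-:1].C[C:2]1=[CH:7]C1>>CC(C)(C)[C:6]1=[N:5][S:1][C@H:7]2C[C@@:2]12C`, forms C6-C2 and S1-C7. The products are `CC(C)(C)[C:6]1=[N:5][S:1][C@:2]2(C)C[C@H:7]12` and `CC(C)(C)[C:6]1=[N:5][S:1][C@H:7]2C[C@@:2]12C`. Each holds a five-membered ring fused to the three-membered ring, and they differ in what the methyl-bearing carbon is bonded to. On both paths C2-C7 drops to a single bond and N5-C6 drops from a triple to a double bond.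

That leaves some open questions. Which pairing has the lower barrier, and by how much? What does each transition state look like? And does anything in the charges tell them apart?

Take the structure of the transition states, and fix the terms for it: bond orders are Wiberg bond orders in the IAO basis and charges are IAO charges, at B3LYP-D3(BJ)/def2-SVP. Following each path from the separated molecules, the transition state is early in both paths. Now look at the pair of new bonds on each path in turn. C6-C7 and S1-C2 are about equally far along at the transition state of the methyl-bearing carbon at sulfur path, and at the transition state of the methyl-bearing carbon at carbon path, S1-C7 and C6-C2 are about equally far along. Setting the two paths side by side, the two paths are about the same in the mean share of their change in bond order that the two forming bonds have made and the synchronicity, all at the transition state.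

Next come the heights, and here we need the convention for energies: the level is ωB97M-V/def2-TZVP//B3LYP-D3(BJ)/def2-SVP in the gas phase and the energies are given in electronic energy, unless something else is named; a barrier is counted from the separated molecules. Both paths begin from one and the same pair of molecules, and the calculation gives a direct comparison: from the methyl-bearing carbon at sulfur path to the methyl-bearing carbon at carbon path the barrier in electronic energy above the separated molecules at ωB97M-V/def2-TZVP//B3LYP-D3(BJ)/def2-SVP in the gas phase goes up by 2.9 kcal/mol, from 5.5 kcal/mol to 8.4 kcal/mol. For the verdict, the methyl-bearing carbon at sulfur path is favoured over the methyl-bearing carbon at carbon path, of the paths computed. As a second view of the same two barriers, the barrier in electronic energy above the separated molecules at B3LYP-D3(BJ)/def2-SVP in the gas phase on the methyl-bearing carbon at carbon path, 3.7 kcal/mol, is higher than that on the methyl-bearing carbon at sulfur path, 1.1 kcal/mol. Turning from the barriers to the products, the reaction energy in electronic energy between the separate, relaxed molecules of the two sides at ωB97M-V/def2-TZVP//B3LYP-D3(BJ)/def2-SVP in the gas phase on the methyl-bearing carbon at carbon path, -73.2 kcal/mol, is higher than that on the methyl-bearing carbon at sulfur path, -75.7 kcal/mol.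

Now go back to the transition states and ask where the charge sits, atom by atom, using the two paths as the contrast. Begin with the ring carbons. The optimised structure has -0.21 e on C7 at the transition state of the methyl-bearing carbon at sulfur path and 0.04 e on C2. The rival structure carries -0.15 e on C7 at the transition state of the methyl-bearing carbon at carbon path and -0.04 e on C2. Move to one end of the chain, where the tert-butyl group stands. There we find 0.12 e on C6 at the transition state of the methyl-bearing carbon at sulfur path, beside 0.10 e on C6 at the transition state of the methyl-bearing carbon at carbon path. That leaves the other end of the chain, the sulfur atom, and there the charge on S1 at the transition state of the methyl-bearing carbon at sulfur path, -0.05 e, is more negative than that at the transition state of the methyl-bearing carbon at carbon path, 0.01 e.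

Does the charge on S1 at the transition state go along with the barrier here?

In this pair the lower barrier in electronic energy above the separated molecules at ωB97M-V/def2-TZVP//B3LYP-D3(BJ)/def2-SVP in the gas phase goes with the more negative charge on S1 at the transition state.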